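`O=[N+]([O-])c1cccc([C:5]#[N+:1][S-:8])c1.CS[CH:4]=[CH2:9]`

What has to be made and broken among C5, N1, S8, C4 and C9 in `O=[N+]([O-])c1cccc([C:5]#[N+:1][S-:8])c1.CS[CH:4]=[CH2:9]>>CS[C@H:4]1[C:5](c2cccc([N+](=O)[O-])c2)=[N:1][S:8][CH2:9]1`?

The step drawn here, read from left to right, is a 1,3-dipolar cycloaddition of a nitrile sulfide to an alkene.

Which molecules stand on the left? The nitrile sulfide is `O=[N+]([O-])c1cccc([C:5]#[N+:1][S-:8])c1`, with the three atoms C5, N1 and S8 in a chain, a triple bond C5-N1, a formal positive charge on N1 and a formal negative charge on S8. The alkene is `[CH2:9]=[CH:4]SC`, with the double bond C4-C9.

What sits at the reacting atoms? C5 bears a benzene ring, and the nitro group on that ring stands meta to C5. C4 bears a hydrogen and the methylthio group, whose sulfur is a second sulfur atom, separate from S8. C9 is the methylene end of the alkene.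

Which bonds are new on the right? Two bonds form. C5-C4 joins the nitrile carbon to the alkene carbon that bears the methylthio group, and S8-C9 joins the terminal sulfur to the methylene end.

Which bonds are lost? No bond breaks outright. C4-C9 drops to a single bond. C5-N1, triple on the left, is drawn double on the right. The formal charges on N1 and S8 are gone.

What stands on the right? The product `CS[C@@H:4]1[CH2:9][S:8][N:1]=[C:5]1c1cccc([N+](=O)[O-])c1` is one molecule with a five-membered ring. Going round that ring from C4, the atoms are C5, N1, S8 and C9.

For both reaction energies the reactant side's energy is taken off the product side's: a difference between the separate, relaxed molecules of the two sides; the class is one in which two molecules become one; energies, geometries and harmonic frequencies alike come from B3LYP-D3(BJ)/def2-SVP, gas phase.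

The correction of this step is +3.6 kcal/mol: its reaction energy is -46.8 kcal/mol in electronic energy and -43.2 kcal/mol with zero-point energy.

Zero-point energy is what vibrations hold even at absolute zero; where two molecules join, part of their translation and rotation turns into new vibrations, which add to the product side's zero-point energy.

Over all 22,029 computed steps in which two molecules become one, whatever their class, none larger than 28 non-hydrogen atoms, the median of the corrections is +4.5 kcal/mol and four in five fall between +3.4 kcal/mol and +5.6 kcal/mol; for a similar step of a class not counted here: add 4.5 kcal/mol to its electronic reaction energy; margin 1.1 kcal/mol. That count is mostly of cycloadditions, though, and a whole class of any kind can lie outside its margin.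

The 792 steps counted for this class have their median correction at +3.8 kcal/mol, and four in five of the corrections lie between +3.3 kcal/mol and +4.6 kcal/mol; the step told here stands inside that range.

On a further step of the class the estimate of the reaction energy with zero-point energy is its electronic reaction energy plus 3.8 kcal/mol, give or take 0.8 kcal/mol, as far as that range reaches from the median; such a margin covers the correction alone and says nothing of how accurate either reaction energy is.

For this step the coarser estimate is -42.3 kcal/mol, the computed value -43.2 kcal/mol: 0.9 kcal/mol away, inside the coarser rule's margin of 1.1 kcal/mol.

Worked with the class's median, -46.8 kcal/mol plus 3.8 kcal/mol comes to -43.0 kcal/mol, 0.2 kcal/mol from the computed -43.2 kcal/mol, inside the class's margin of 0.8 kcal/mol; the nearer estimate is the class's.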